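The ring in which the bonds change has four atoms at the saddle point, in the step `C=[N:6]/[CH:5]=[C:4](/O)[C:2]#N>>O[C:4]#[CH:5].C=[N:6][C:2]#N`.

This step is classed by the bonds that change in it: a carbon-nitrogen bond forms, a carbon-carbon bond breaks, a carbon-nitrogen bond breaks and a carbon-carbon double bond becomes a triple bond; the other members are steps that start from one molecule, taken from a public data set and computed anew, that share this pattern. The class takes in which changing bonds share an atom and leaves out all else in a structure; in size the members go up to 10 non-hydrogen atoms.

Which four atoms are these? They are N6, C5, C4 and C2, in that order along the chain of the reactant.

What does the reactant carry at them? It is one open-chain molecule. N6 bears a methylene end through a double bond and is singly bonded to C5. C5 bears one hydrogen and is double-bonded to C4. C4 bears a hydroxyl group, and C2 is the carbon of the cyano group on C4.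

Which bonds change? N6-C2 forms, between the two ends of that four-atom chain. C4-C2 breaks and C5-N6 breaks. C4-C5 rises to a triple bond.

What is new in the products? The one molecule has become two. The first is a small alkyne, with the hydroxyl group on C4 and the hydrogen on C5 at the two ends of the new triple bond. The second has the cyano group on N6, beside the methylene end.

In this class one molecule passes through the saddle point; level, geometries and harmonic frequencies: B3LYP-D3(BJ)/def2-SVP, gas phase; both barriers count from the minimum at the reactant end of the path. Zero-point energy is what a molecule's vibrations keep at absolute zero; a barrier takes in its change from starting point to saddle point. This step's barrier: 86.0 kcal/mol in electronic energy, 83.7 kcal/mol with zero-point energy; the correction is -2.3 kcal/mol. Four in five of 50 counted steps of the class show a correction from -3.8 kcal/mol to -2.2 kcal/mol, median -2.8 kcal/mol; this step's correction lies inside that range. On a further step of the class take 2.8 kcal/mol off the electronic barrier and keep a margin of 1.0 kcal/mol: that held in at least four of five counted steps. For this step the median correction gives 83.2 kcal/mol, the computed barrier 83.7 kcal/mol: a gap of 0.5 kcal/mol, inside the margin.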